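`O=[N+]([O-])c1ccc(/[CH:4]=[CH:1]/[O:2][CH2:8][CH:5]=[CH2:9])cc1`

The ring to watch has six atoms at the saddle point of this step, C4, C1, O2, C8, C5 and C9 in turn, and the reaction they belong to is `O=[N+]([O-])c1ccc(/[CH:4]=[CH:1]/[O:2][CH2:8][CH:5]=[CH2:9])cc1>>O=[N+]([O-])c1ccc([C@H:4]([CH2:9][CH:5]=[CH2:8])[CH:1]=[O:2])cc1`. The step drawn here, read from left to right, is a Claisen-type [3,3]-sigmatropic rearrangement of an allyl vinyl or allyl aryl ether, sulfide or amine. Read the left side: C4 carries the nitrophenyl ring and a double bond to C1, C1 is bonded to O2, and O2 is bonded to C8 of the allyl chain, whose C5 and C9 share a double bond. Read the right side: C4-C9 forms and O2-C8 breaks. C1-O2 rises to a double bond, C8-C5 rises to a double bond, C4-C1 drops to a single bond and C5-C9 drops to a single bond. At the saddle point the ring is a chair.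

What has to be known before any barrier can be weighed? Its level, and where its structures come from. The saddle point and the minima on both sides were optimised at B3LYP-D3(BJ)/def2-SVP, and every other level here is a single point on those geometries. The level is B3LYP-D3(BJ)/def2-SVP in the gas phase, the energies are given in electronic energy and a barrier is counted from the reactant at its lowest located minimum, unless something else is named.

How high is the saddle point on the structures as optimised? The calculation finds a barrier of 26.8 kcal/mol above the reactant at its lowest located minimum, in electronic energy at B3LYP-D3(BJ)/def2-SVP in the gas phase. A sceptic wants the same quantity from other levels. One basis set on, the same geometries bring a barrier of 25.3 kcal/mol above the reactant at its lowest located minimum, in electronic energy at B3LYP-D3(BJ)/def2-TZVP//B3LYP-D3(BJ)/def2-SVP in the gas phase. One functional on, those geometries bring a barrier of 32.4 kcal/mol above the reactant at its lowest located minimum, in electronic energy at ωB97X-D/def2-TZVP//B3LYP-D3(BJ)/def2-SVP in the gas phase.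

And the far end of the step, where does the product lie at each of these levels? On the optimised structures, the computed value is a -12.0 kcal/mol reaction energy between the reactant and the product, each at its lowest located minimum, in electronic energy at B3LYP-D3(BJ)/def2-SVP in the gas phase. On the same geometries, the next level carries a -11.6 kcal/mol reaction energy between the reactant and the product, each at its lowest located minimum, in electronic energy at B3LYP-D3(BJ)/def2-TZVP//B3LYP-D3(BJ)/def2-SVP in the gas phase. On those geometries again, the one after it carries a -14.5 kcal/mol reaction energy between the reactant and the product, each at its lowest located minimum, in electronic energy at ωB97X-D/def2-TZVP//B3LYP-D3(BJ)/def2-SVP in the gas phase.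

How far apart do the barriers stand, counted against the level of the geometry? For the change of basis set, going from B3LYP-D3(BJ)/def2-SVP to B3LYP-D3(BJ)/def2-TZVP//B3LYP-D3(BJ)/def2-SVP, in electronic energy in the gas phase, lowers the barrier, counted from the reactant at its lowest located minimum, by 1.5 kcal/mol. For the last level in the row, going from B3LYP-D3(BJ)/def2-SVP to ωB97X-D/def2-TZVP//B3LYP-D3(BJ)/def2-SVP, in electronic energy in the gas phase, raises the barrier, counted from the reactant at its lowest located minimum, by 5.6 kcal/mol.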